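On seeing `C=[C:5]=[CH:4][CH:1](C)[CH:3](O)[OH:7]`, the forecaster thought of a fragmentation through a ring of reacting atoms, with `O=CO` as the fragment that leaves and `C=C/C=C\C` as the hydrocarbon that remains.

What do the drawn structures demand? In the reactant H7 is bonded to O7, and C3 is bonded to C1. In the products the former H7 is bonded to C5, the middle carbon of the allene unit, and C3 and C1 belong to two separate molecules. So C5-H7 forms, while O7-H7 breaks and C3-C1 breaks. C3-O7 rises to a double bond, C1-C4 rises to a double bond, and C4-C5 drops to a single bond.

How high should the barrier be? The forecaster reasoned that related cleavages of unsaturated alcohols give a reference value, and that several features should bring this case below it. It reasoned that the second hydroxyl group on C3 would feed the developing carbonyl group. The forecaster judged the allene to be a high-energy unit that would become a conjugated diene on taking up H7. The methyl group on C1 was expected to stabilise the new double bond. The forecaster assumed as well that this functional would give somewhat low values.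

Where should the saddle point lie? The forecaster expected a clear release of energy, and it reasoned that the transition state would therefore be early. For the geometry it expected a moderately stretched C3-C1 and a hydrogen held between O7 and C5, and it thought that the hydroxyl group's help and the energy release should fix the two lengths it named.

The RGD1 data set reports no path followed from this saddle point at a DFT level; it assigned the saddle point to this reaction with a trained classifier. The saddle point and the energies are the set's: electronic energies at B3LYP-D3/TZVP in the gas phase, each side as the set optimised it, each molecule on its own. Ours, at B3LYP-D3(BJ)/def2-SVP on the set's geometries, are the bond orders (Wiberg, IAO basis) and the IAO charges.

What does the ring look like? At the saddle point the reacting atoms form a ring of six atoms. The optimised structure has C3-C1 at 1.95 Å at the transition state. On the carbon-carbon distance: the forecast of 1.95 Å for C3-C1 is exactly the calculated value and counts as a hit. The hydrogen is found with C5-H7 at 1.35 Å and O7-H7 at 1.27 Å. The forecast of 1.42 Å for C5-H7 is 0.07 Å longer than the calculated value and counts as a hit.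

How far has each bond come? In terms of bond order, C5-H7 stands at 46% of its change in bond order, O7-H7 stands at 51% of its change in bond order, and C3-C1 stands at 45% of its change in bond order. Over all three, the three forming and breaking bonds have made 47% of their change in bond order on average, and the calculation adds a synchronicity of 0.96 at the transition state. As to the position of the saddle point, the blind forecast that the transition state would be early does not hold: the transition state is central.

How do the energies come out? The fragmentation has a reaction energy that comes to -8.8 kcal/mol. The back reaction faces a 48.5 kcal/mol reverse barrier above the separate products. In the forward direction the calculation finds a barrier of 39.7 kcal/mol above the reactant. Set against that number, the blind forecast of 30.0 kcal/mol for the barrier lies 9.7 kcal/mol under the calculated value.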